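Two bonds have to break in `COC1=[CH:5][C@H:7]2[N:3]=[N:9][C@:6]1(C)[N:8]=[N:2]2>>COc1[c:6](C)[n:9][n:3][cH:7][cH:5]1.[N:2]#[N:8]`: C6-N8 and N2-C7. The step drawn here, read from left to right, is a retro-Diels-Alder loss of dinitrogen from the bicyclic adduct of an azine and an alkyne. No bond has to be made between atoms that start apart: every bond on the product side joins atoms already bonded in the reactant. The reactant, `COC1=[CH:5][C@H:7]2[N:3]=[N:9][C@:6]1(C)[N:8]=[N:2]2`, is a cage with two bridgehead carbons, C6 and C7, tied by three two-atom bridges: N8 double-bonded to N2, N9 double-bonded to N3, and C5 double-bonded to the carbon that bears the methoxy group. Every ring of the cage has six members. C6 carries a methyl group and C7 a hydrogen. The methoxy-bearing carbon is the one bonded to C6. On the product side, N8 and N2 leave as `N#N`, a free molecule of dinitrogen, and their bond rises to a triple bond. The two bridges that remain make up one six-membered ring, the pyridazine `COc1[cH:5][cH:7][n:3][n:9][c:6]1C`, with four carbons and the adjacent nitrogens N3 and N9. That ring is drawn aromatic: C6-N9, C7-N3 and C7-C5 gain double-bond character, and N3-N9 drops from a double bond to a bond of the aromatic ring. Throughout this class one molecule becomes two; for both reaction energies the reactant side's energy is taken off the product side's: a difference between the separate, relaxed molecules of the two sides; a single level serves throughout, B3LYP-D3(BJ)/def2-SVP in the gas phase, for geometries and harmonic frequencies too; 298.15 K, every species an ideal gas at 1 atm. For this step the calculation gives a reaction energy of -62.1 kcal/mol in electronic energy and of -75.4 kcal/mol in free energy: its correction is -13.3 kcal/mol. One molecule ends as two, so vibration has turned into free motion: the entropy term alone comes to -12.4 kcal/mol; the rest of the correction, -0.9 kcal/mol, is zero-point energy and thermal enthalpy. Whatever the class, over 8,144 computed steps in which one molecule becomes two, the largest with 24 non-hydrogen atoms, -15.1 kcal/mol is the median correction, and from -17.1 kcal/mol to -13.3 kcal/mol lie four in five; for a similar step of a class not counted here: take 15.1 kcal/mol off its electronic reaction energy; margin 2.0 kcal/mol. The margin is too narrow for some kinds of splitting, though, which take off about 18 kcal/mol. -13.4 kcal/mol is the median correction of 44 counted steps of this one class; four in five of them lie from -14.2 kcal/mol to -13.1 kcal/mol; the step told here stands inside that range. The finer rule puts the reaction energy in free energy of a further step of the class at its electronic reaction energy less 13.4 kcal/mol, margin 0.8 kcal/mol, as far as that range reaches from the median; what the margin covers is the correction's spread, not the error of a reaction energy. Here the rule by the count of molecules yields -77.2 kcal/mol and the calculation -75.4 kcal/mol: a gap of 1.8 kcal/mol, inside that rule's margin of 2.0 kcal/mol. The class's rule on this step: -62.1 kcal/mol less 13.4 kcal/mol gives -75.5 kcal/mol, 0.1 kcal/mol from the computed -75.4 kcal/mol, inside the class's margin of 0.8 kcal/mol; of the two the class's rule lands nearer.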